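Every bond stays in place across this step, and the ring keeps its atoms and its substituents. Only the ring's shape changes. Here is the molecule: `c1(ccccc1)[CH2:6][N:2]1[CH2:8][C@H:7]([C@H:4]([c:1]2ccc(cc2)F)[C@H:5]([O:10]N2C(CCCC2(C)C)(C)C)[CH2:9]1)[CH2:3]O`. The moving part is the ring C5-C9-N2-C8-C7-C4, with N2 as its nitrogen. What happens here is a piperidine ring moving out of its chair. A fluorophenyl ring hangs on C4, a hydroxymethyl on C7, a benzyl on N2, and on C5 an oxygen leads to a tetramethylpiperidine nitrogen. The chair is the one in which O10 on C5 is axial, C6 on N2 is equatorial, C3 on C7 is equatorial and C1 on C4 is equatorial. A neural network potential named OrbMol v2 yielded both geometries and energies.

The forecaster saw a comfortable start, since the oxygen group on C5 met only a hydrogen on C7 and the nitrogen lone pair, and judged that little strain waited to be released. Leaving the chair looked about as costly as it is for a plain piperidine, the price being eclipsing around C4-C5 and C4-C7 at the top. Flattening near C4 seemed likely to push the aryl toward its neighbours and add some cost, but the forecaster reckoned that the flexible tether through the oxygen could swing away and offset this. The boat-like form was judged cheaper than usual, as a twist could turn O10 toward a pseudo-equatorial direction. The hydroxyl might also reach N2 or O10 for a hydrogen bond better placed in the boat-like form, though the start might already hold a weak contact. On those grounds the forecaster settled on a barrier a little under the plain piperidine's and an end well below the top.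

Now I turn to the calculation. The potential approximates ωB97M-V/def2-TZVPD. I name the stops first. The two minima are a chair and a boat-like form. The zero is the first minimum, in gas-phase electronic energy. The path crosses a saddle point 10.9 kcal/mol above the start. One starting conformer underlies the barrier. For the barrier the forecast came to 9.5 kcal/mol, 1.4 kcal/mol too low. The step ends 6.4 kcal/mol above its start. The guess for end minus start, 4.0 kcal/mol, came out 2.4 kcal/mol too low. That leaves 4.5 kcal/mol for the reverse step. Then I check the ring at each stop. The total of the bond angles around N2 reads 347° at the top, against about 335° in the chair and about 345° in the boat-like form. The ring's puckering amplitude reads 0.50 Å at the top, against 0.54 Å in the chair and 0.69 Å in the boat-like form. One caution stays with me. A chair with an axial group need not be the lower of the ring's two chairs. The step stops short of the opposite chair, which was not calculated.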